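`O=[C:3]1[CH2:8][C@:7](c2ccccc2)(C2CCC2)[O:4]1`

C7 of the reactant `O=[C:3]1[CH2:8][C@:7](c2ccccc2)(C2CCC2)[O:4]1` carries a phenyl ring and a cyclobutyl ring. Its neighbour C8 is a methylene carbon, which also binds the carbonyl carbon C3, and O4 bridges C3 and C7. The reactant therefore holds a four-membered ring. The reaction as drawn is `O=[C:3]1[CH2:8][C@:7](c2ccccc2)(C2CCC2)[O:4]1>>O=[C:3]=[O:4].c1ccc([C:7](C2CCC2)=[CH2:8])cc1`. The step drawn here, read from left to right, is a loss of carbon dioxide from a beta-lactone ([2+2] cycloreversion to an alkene). Two bonds break, C7-O4 and C8-C3. C8-C7 rises to a double bond, and O4-C3 rises to a double bond in the carbon dioxide.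

From the structures one would expect C7-O4 to stretch ahead of C8-C3 in a concerted but asynchronous cleavage. The forecaster reasoned that partial positive charge would build on C7, with negative charge spread over C3 and its two oxygens. The phenyl ring should delocalize that charge, and the cyclobutyl ring should donate into it as well. The two groups on a quaternary carbon should also raise the energy of the reactant. The forecaster judged that these effects would bring the barrier below that of a bare four-membered lactone. For the reaction energy, the forecaster expected the opening of the ring and the formation of linear carbon dioxide to count for most. Conjugation of the new double bond with the phenyl ring should add to this. The forecaster argued that the bonds lost and gained would roughly cancel, and it concluded that the step would be clearly downhill.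

The level is ωB97M-V/def2-TZVP//B3LYP-D3(BJ)/def2-SVP in the gas phase and the energies are given in electronic energy, unless something else is named; a barrier is counted from the reactant at its lowest located minimum. For this saddle point the calculation gives a 37.8 kcal/mol barrier in electronic energy above the reactant at its lowest located minimum at ωB97M-V/def2-TZVP//B3LYP-D3(BJ)/def2-SVP in the gas phase. The blind forecast of 30.0 kcal/mol for the barrier in electronic energy above the reactant at its lowest located minimum at ωB97M-V/def2-TZVP//B3LYP-D3(BJ)/def2-SVP in the gas phase was 7.8 kcal/mol too low. A second starting point gives a 36.6 kcal/mol barrier in electronic energy above the minimum at the reactant end of the path at ωB97M-V/def2-TZVP//B3LYP-D3(BJ)/def2-SVP in the gas phase.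

Next comes the level of theory: on the geometries optimised at B3LYP-D3(BJ)/def2-SVP, the saddle point's and those of the minima on both sides, the barrier in electronic energy above the reactant at its lowest located minimum in the gas phase comes to 32.0 kcal/mol at B3LYP-D3(BJ)/def2-SVP, 30.8 kcal/mol at B3LYP-D3(BJ)/6-31G(d), 38.0 kcal/mol at M06-2X/6-311+G(d,p), 35.9 kcal/mol at ωB97X-D/6-311+G(d,p) and 37.8 kcal/mol at ωB97M-V/def2-TZVP. As for the shifts, going from B3LYP-D3(BJ)/def2-SVP to B3LYP-D3(BJ)/6-31G(d)//B3LYP-D3(BJ)/def2-SVP, in electronic energy in the gas phase, lowers the barrier, counted from the reactant at its lowest located minimum, by 1.3 kcal/mol. Going from B3LYP-D3(BJ)/def2-SVP to ωB97X-D/6-311+G(d,p)//B3LYP-D3(BJ)/def2-SVP, in electronic energy in the gas phase, raises the barrier, counted from the reactant at its lowest located minimum, by 3.9 kcal/mol. Going from B3LYP-D3(BJ)/def2-SVP to M06-2X/6-311+G(d,p)//B3LYP-D3(BJ)/def2-SVP, in electronic energy in the gas phase, raises the barrier, counted from the reactant at its lowest located minimum, by 5.9 kcal/mol.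

Continuum solvent models come last. Going from the gas phase to a conductor-like polarizable continuum model of acetonitrile at B3LYP-D3(BJ)/def2-SVP, in electronic energy, lowers the barrier, counted from the reactant at its lowest located minimum, by 6.4 kcal/mol, and going from the gas phase to the SMD (solvation model based on density) continuum model of acetonitrile at B3LYP-D3(BJ)/def2-SVP, in electronic energy, lowers the barrier, counted from the reactant at its lowest located minimum, by 5.3 kcal/mol. For the other solvent, going from the gas phase to a conductor-like polarizable continuum model of toluene at B3LYP-D3(BJ)/def2-SVP, in electronic energy, lowers the barrier, counted from the reactant at its lowest located minimum, by 3.3 kcal/mol, and going from the gas phase to the SMD (solvation model based on density) continuum model of toluene at B3LYP-D3(BJ)/def2-SVP, in electronic energy, lowers the barrier, counted from the reactant at its lowest located minimum, by 2.5 kcal/mol.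

Where the step leads is the last question. The step shows a reaction energy of -10.9 kcal/mol in electronic energy between the minima at the two ends of the path at ωB97M-V/def2-TZVP//B3LYP-D3(BJ)/def2-SVP in the gas phase. The same path has a reaction energy of -13.6 kcal/mol in electronic energy between the minima at the two ends of the path at B3LYP-D3(BJ)/def2-SVP in the gas phase. The step also carries a reaction energy of -5.4 kcal/mol in electronic energy between the separate, relaxed molecules of the two sides at ωB97M-V/def2-TZVP//B3LYP-D3(BJ)/def2-SVP in the gas phase. The blind forecast of -20.0 kcal/mol for the reaction energy in electronic energy between the separate, relaxed molecules of the two sides at ωB97M-V/def2-TZVP//B3LYP-D3(BJ)/def2-SVP in the gas phase was 14.6 kcal/mol too low.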